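Start from what sits on and next to the reacting atoms, as drawn in `C[O:9][C@H:4](C)[C:6](C)(O)[OH:5]>>C[O:9][C@:6](C)(O)[C@H:4](C)[OH:5]`. Sorted by what happens to the bonds, this step stands with steps that start from one molecule, from two public data sets, recomputed alike, in which likewise two carbon-oxygen bonds form and two carbon-oxygen bonds break. The sorting looks at the changing bonds and at which of them share an atom, at nothing beyond in the molecule; the members hold up to 9 non-hydrogen atoms.

Note to self: read the labels slowly here. The reactant is a neutral geminal diol with a methoxy group on the neighbouring carbon. C4 and C6 are bonded to each other. C4 carries one hydrogen, one methyl group and O9, and it has a stereo mark in the drawing. O9 is the methoxy oxygen and bears the methyl group of that ether. C6 carries one methyl group and two hydroxyl groups; O5 is the oxygen of one of them, and the other hydroxyl group has no label. The changes by label: C6-O5 breaks, C4-O9 breaks, C6-O9 forms, C4-O5 forms. At the saddle point the reacting atoms C4, O9, C6 and O5 form a ring of four atoms. The product is a hemiketal with a secondary alcohol on the neighbouring carbon: C6 now bears the methoxy group through O9, beside its unlabelled hydroxyl group, and C4 now bears the hydroxyl group of O5. C6 has a stereo mark in the product, with four different groups on it.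

Gas phase, electronic energies, barriers from the minimum at the reactant end of the path; the geometries come from B3LYP-D3(BJ)/def2-SVP. 91.0 kcal/mol at M06-2X/def2-TZVP, 85.0 kcal/mol at ωB97M-V/def2-TZVP: this step's barrier moves by -6.0 kcal/mol between the two. Of its class 127 steps are computed alike: for them that move has a median of -5.4 kcal/mol, and eight of ten lie between -6.3 kcal/mol and -3.8 kcal/mol: this step lies inside that span. For a next step of this class computed alike, add the class's median to its barrier at M06-2X/def2-TZVP and allow 1.6 kcal/mol either way for the barrier at ωB97M-V/def2-TZVP: it held in eight of ten or more of these steps. This step itself: 91.0 kcal/mol at M06-2X/def2-TZVP against 85.0 kcal/mol at ωB97M-V/def2-TZVP, 6.0 kcal/mol apart; with the median added 85.6 kcal/mol, 0.6 kcal/mol apart: within the allowance. This step belongs to the 127 steps counted.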